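`CO[C:4]([CH2:9][C@H:3](c1ccccc1)[CH:5]=[CH2:7])=[CH2:8]`

Look at the reactant and start with C4. Which groups does it carry? A methoxy group, a double bond to the methylene end C8, and a single bond to the methylene C9. Now walk on from C9 to C3. What sits there? A phenyl ring, a hydrogen, and a vinyl group made of C5 and its methylene end C7. So you have two carbon-carbon double bonds, linked through C9 and C3, with the methoxy group on one of them and the phenyl ring next to the other.

Here is the step as drawn: `CO[C:4]([CH2:9][C@H:3](c1ccccc1)[CH:5]=[CH2:7])=[CH2:8]>>CO[C:4](=[CH2:9])[CH2:8][CH2:7]/[CH:5]=[CH:3]\c1ccccc1`.

The step drawn here, read from left to right, is a Cope rearrangement.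

What has to change? C7-C8 forms and C3-C9 breaks. In the same step, C5-C3 rises to a double bond and C9-C4 rises to a double bond, while C7-C5 drops to a single bond and C4-C8 drops to a single bond. Read the product and you see it: the methoxy group still stands on C4, now doubly bonded to C9, and the phenyl ring still stands on C3, now doubly bonded to C5.

At the saddle point the reacting atoms form a ring of six atoms, a boat. That saddle point and the minima on both sides were optimised at B3LYP-D3(BJ)/def2-SVP, and every other level here is a single point on those geometries. How high is the barrier, then? And how far does that number differ from level to level?

One convention for all that comes: energies are given in electronic energy at B3LYP-D3(BJ)/def2-SVP in the gas phase, unless something else is named, and a barrier is counted from the reactant at its lowest located minimum.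

Take the shifts in turn, one single point at a time. For this saddle point, going from B3LYP-D3(BJ)/def2-SVP to B3LYP/6-31G(d)//B3LYP-D3(BJ)/def2-SVP, in electronic energy in the gas phase, raises the barrier, counted from the reactant at its lowest located minimum, by 2.2 kcal/mol. Now return to the geometry's own level and change the basis set alone: going from B3LYP-D3(BJ)/def2-SVP to B3LYP-D3(BJ)/def2-TZVP//B3LYP-D3(BJ)/def2-SVP, in electronic energy in the gas phase, lowers the barrier, counted from the reactant at its lowest located minimum, by 1.4 kcal/mol. Then change the functional on that basis set as well: going from B3LYP-D3(BJ)/def2-SVP to PBE0-D3(BJ)/def2-TZVP//B3LYP-D3(BJ)/def2-SVP, in electronic energy in the gas phase, raises the barrier, counted from the reactant at its lowest located minimum, by 1.9 kcal/mol.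

So where does the barrier itself stand? For this boat saddle point, the calculation gives a barrier of 41.3 kcal/mol in electronic energy above the reactant at its lowest located minimum at B3LYP-D3(BJ)/def2-SVP in the gas phase. The first single point returns a barrier of 43.5 kcal/mol in electronic energy above the reactant at its lowest located minimum at B3LYP/6-31G(d)//B3LYP-D3(BJ)/def2-SVP in the gas phase. The second comes to a barrier of 39.9 kcal/mol in electronic energy above the reactant at its lowest located minimum at B3LYP-D3(BJ)/def2-TZVP//B3LYP-D3(BJ)/def2-SVP in the gas phase. The third yields a barrier of 43.1 kcal/mol in electronic energy above the reactant at its lowest located minimum at PBE0-D3(BJ)/def2-TZVP//B3LYP-D3(BJ)/def2-SVP in the gas phase.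

Your last question concerns the two ends of the step, the reactant and the product. What separates them? The optimised minima have a -2.9 kcal/mol reaction energy in electronic energy between the separate, relaxed molecules of the two sides at B3LYP-D3(BJ)/def2-SVP in the gas phase. In the order you have just walked, the first single point has a -5.4 kcal/mol reaction energy in electronic energy between the separate, relaxed molecules of the two sides at B3LYP/6-31G(d)//B3LYP-D3(BJ)/def2-SVP in the gas phase. The second has a -2.6 kcal/mol reaction energy in electronic energy between the separate, relaxed molecules of the two sides at B3LYP-D3(BJ)/def2-TZVP//B3LYP-D3(BJ)/def2-SVP in the gas phase. The third has a -2.6 kcal/mol reaction energy in electronic energy between the separate, relaxed molecules of the two sides at PBE0-D3(BJ)/def2-TZVP//B3LYP-D3(BJ)/def2-SVP in the gas phase.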